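Notes to self on this step, groups at the reacting atoms straight from the drawing: `CC(=O)O/[CH:5]=[CH:1]\[CH:4]=[CH2:8].FC(F)[CH:2]=[O:6]>>CC(=O)O[C@@H:5]1[CH:1]=[CH:4][CH2:8][O:6][C@H:2]1C(F)F`. The acetoxy group sits on C5, at one end of the diene chain. C5 is double-bonded to C1, C1 is single-bonded to C4, C4 is double-bonded to C8, and C8 is a methylene end. On the other partner the difluoromethyl group sits on C2, and C2 is double-bonded to O6.

Two bonds form: C5-C2 and C8-O6. One joins the acetoxy-bearing carbon to the difluoromethyl-bearing carbon, the other joins the methylene end to the oxygen. In the drawn product C2-O6 drops to a single bond, C5-C1 drops to a single bond, C4-C8 drops to a single bond, and C1-C4 rises to a double bond. The product is a ring of six atoms, C5, C1, C4, C8, O6 and C2, with the acetoxy group still on C5 and the difluoromethyl group still on C2.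

The step drawn here, read from left to right, is a hetero-Diels-Alder reaction of a diene with a heterodienophile.

The saddle point and the minima on both sides were optimised at B3LYP-D3(BJ)/def2-SVP, the geometry's own level, and every other level in these notes is a single point on those geometries. At the saddle point the reacting atoms form a ring of six atoms, and the transition state is endo, with difluoromethyl as the reference group.

Open questions: how high is the barrier, what separates the two sides in energy, and how far does each number differ from level to level?

For bookkeeping, here the level is B3LYP-D3(BJ)/def2-SVP in the gas phase, energies are told in electronic energy and a barrier is measured from the separated molecules, save where something else is named. The calculation finds a barrier of 17.1 kcal/mol at B3LYP-D3(BJ)/def2-SVP in the gas phase, in electronic energy, above the separated molecules. Across the whole step it has a -31.2 kcal/mol reaction energy at B3LYP-D3(BJ)/def2-SVP in the gas phase, in electronic energy, between the separate, relaxed molecules of the two sides.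

Basis set now, one change only. What happens to the barrier? The next single point comes to a barrier of 16.6 kcal/mol at B3LYP-D3(BJ)/6-31G(d)//B3LYP-D3(BJ)/def2-SVP in the gas phase, in electronic energy, above the separated molecules. The two sides are then separated by a -31.6 kcal/mol reaction energy at B3LYP-D3(BJ)/6-31G(d)//B3LYP-D3(BJ)/def2-SVP in the gas phase, in electronic energy, between the separate, relaxed molecules of the two sides. As for the shift, in electronic energy in the gas phase, the change from B3LYP-D3(BJ)/def2-SVP to B3LYP-D3(BJ)/6-31G(d)//B3LYP-D3(BJ)/def2-SVP moves the barrier, counted from the separated molecules, by 0.5 kcal/mol: the two values count as about the same.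

Staying on that basis set, the following single point has the saddle point standing at a barrier of 25.4 kcal/mol at B3LYP/6-31G(d)//B3LYP-D3(BJ)/def2-SVP in the gas phase, in electronic energy, above the separated molecules. And the two sides? They come out at a -24.4 kcal/mol reaction energy at B3LYP/6-31G(d)//B3LYP-D3(BJ)/def2-SVP in the gas phase, in electronic energy, between the separate, relaxed molecules of the two sides. In electronic energy in the gas phase, the change from B3LYP-D3(BJ)/def2-SVP to B3LYP/6-31G(d)//B3LYP-D3(BJ)/def2-SVP raises the barrier, counted from the separated molecules, by 8.3 kcal/mol.

Back on the basis set of the geometry's own level, this single point yields a barrier of 15.2 kcal/mol at PBE0-D3(BJ)/def2-SVP//B3LYP-D3(BJ)/def2-SVP in the gas phase, in electronic energy, above the separated molecules. For the whole step it yields a -39.3 kcal/mol reaction energy at PBE0-D3(BJ)/def2-SVP//B3LYP-D3(BJ)/def2-SVP in the gas phase, in electronic energy, between the separate, relaxed molecules of the two sides. In electronic energy in the gas phase, the change from B3LYP-D3(BJ)/def2-SVP to PBE0-D3(BJ)/def2-SVP//B3LYP-D3(BJ)/def2-SVP lowers the barrier, counted from the separated molecules, by 1.9 kcal/mol.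

Last entry, different from the geometry's own level in functional and basis set at once: on the same structures it has a barrier of 23.6 kcal/mol at ωB97X-D/6-311+G(d,p)//B3LYP-D3(BJ)/def2-SVP in the gas phase, in electronic energy, above the separated molecules. The step as a whole stands at a -30.5 kcal/mol reaction energy at ωB97X-D/6-311+G(d,p)//B3LYP-D3(BJ)/def2-SVP in the gas phase, in electronic energy, between the separate, relaxed molecules of the two sides. In electronic energy in the gas phase, the change from B3LYP-D3(BJ)/def2-SVP to ωB97X-D/6-311+G(d,p)//B3LYP-D3(BJ)/def2-SVP raises the barrier, counted from the separated molecules, by 6.5 kcal/mol.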